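Look at the groups around the reacting atoms in this drawing: `C[S@:3](=[N:2]S(=O)(=O)c1ccco1)[C:8](C)(C)[CH3:6]>>C[S:3][NH:2]S(=O)(=O)c1ccco1.C[C:8](C)=[CH2:6]`. As drawn, from left to right, this step is a syn elimination of a sulfilimine over five centres, the nitrogen taking the beta hydrogen, giving an alkene and a sulfenamide.

What sits on S3 in the left-hand molecule? A methyl group, the carbon C8, and N2, which is drawn doubly bonded to it. You also see S3 drawn as a stereocentre. N2 carries a sulfonyl group, and that group's sulfur bears two oxygens and a furan ring, attached through the ring carbon next to the ring oxygen. And C8? Besides S3 it carries three methyl groups. Pick out one of them: its carbon is C6, and H6 is one of its three hydrogens.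

How many molecules stand on the right? Two. In the sulfenamide `C[S:3][NH:2]S(=O)(=O)c1ccco1`, S3 has two neighbours, a methyl group and N2, and it bears no stereocentre mark. N2 in this molecule holds S3, the sulfonyl group and H6. In the alkene `[CH2:6]=[C:8](C)C`, C8 bears two methyl groups, and C6 is the methylene end.

Which bonds are new, and which are gone? H6-N2 forms. H6-C6 breaks, as H6 passes from C6 to N2. C8-S3 breaks, which separates the four-carbon fragment from the sulfur. C6-C8 rises to a double bond. The sulfur-nitrogen bond is drawn double on the left and single on the right.

The two levels differ in how the energy is computed, not in the structures: the geometries are those of B3LYP-D3(BJ)/def2-SVP; the energies are electronic, in the gas phase; each reaction energy is taken between the separate, relaxed molecules of the two sides. At B3LYP/def2-SVP this step's reaction energy is -9.8 kcal/mol; at B3LYP-D3(BJ)/def2-SVP it is 0.2 kcal/mol; the shift is +10.0 kcal/mol; the reaction energy's sign turns between the two levels. Over 95 counted steps of this class, the median shift is +6.2 kcal/mol, with eight of ten between +5.5 kcal/mol and +9.0 kcal/mol; this step, one of those counted, lies over that span. For a further step in this class, the estimate of the reaction energy at B3LYP-D3(BJ)/def2-SVP is the value at B3LYP/def2-SVP plus 6.2 kcal/mol, give or take 2.8 kcal/mol, that span's farthest reach from its median; such a margin covers the move from one level to the other and says nothing of the error left at the second. On this step: -9.8 kcal/mol plus 6.2 kcal/mol gives -3.6 kcal/mol; at B3LYP-D3(BJ)/def2-SVP the calculation gives 0.2 kcal/mol; the difference, 3.8 kcal/mol, is outside the margin; taken over unchanged, the value at B3LYP/def2-SVP would lie 10.0 kcal/mol from the one at B3LYP-D3(BJ)/def2-SVP.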